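`CC(C)C1([S@@H+:1][SiH2-:7])CC1`

Which bonds change in this step, and between which named atoms? As drawn, S1 carries H1, Si7 and a ring carbon, and Si7 carries two further hydrogens, in `CC(C)C1([S@@H+:1][SiH2-:7])CC1>>CC(C)C1([S:1][SiH3:7])CC1`. As drawn, from left to right, this step is a shift of a hydrogen from sulfur to silicon in the Lewis adduct of a silylene with a single thiol molecule, the second half of the insertion into the S-H bond, computed in the gas phase. The carbon on S1 belongs to a cyclopropane with two methylene members, and it also bears an isopropyl group. The reactant has a positive formal charge on S1 and a negative formal charge on Si7. The S1-H1 bond breaks and the Si7-H1 bond forms; H1 passes from S1 to Si7. In the product neither atom has a formal charge: S1 is bonded to the ring carbon and Si7 alone, and Si7 bears three hydrogens, the former H1 among them, as the silyl group of a sulfide. Barriers are told in electronic energy, at B3LYP-D3(BJ)/def2-SVP; a solvent model enters by single points alone, on the geometries optimised in the gas phase; every barrier is taken from the reactant at its lowest located minimum. This step's barrier is 15.8 kcal/mol in the gas phase and 19.6 kcal/mol in a conductor-like polarizable continuum model of acetonitrile; the shift with the change of medium is +3.8 kcal/mol. Taking the 141 counted steps of the class together, the same change of medium shifts the barrier by +3.7 kcal/mol in the median, and by +2.8 kcal/mol to +4.6 kcal/mol in eight of ten; this step is one of the counted; it lies within that span. Turning to a further step of this class, the estimate of the barrier in the conductor-like model of acetonitrile is the value in the gas phase plus 3.7 kcal/mol; that estimate has a margin of 0.9 kcal/mol (so far does the span reach from its median); the margin is on the shift alone, not on how true the continuum model is. Taking this step as the case, 15.8 kcal/mol plus 3.7 kcal/mol is 19.5 kcal/mol, and the calculation in the conductor-like model of acetonitrile has 19.6 kcal/mol; the gap, 0.1 kcal/mol, lies inside the margin; the barrier in the gas phase, left as it is, lies 3.8 kcal/mol from the value computed in the conductor-like model of acetonitrile.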